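Read from the drawing, the reaction `Br[C:6]#[N+:9][O-:2].Cc1cccc(/[CH:8]=[N:1]/C)c1>>Cc1cccc([C@@H:8]2[O:2][N:9]=[C:6](Br)[N:1]2C)c1` places a bromine on the nitrile carbon C6 and a methyl group on the imine nitrogen N1, while the imine carbon C8 bears one hydrogen and a phenyl ring with a methyl group meta to C8. As drawn, from left to right, this step is a 1,3-dipolar cycloaddition of a nitrile oxide to an imine. The nitrile oxide `[O-:2][N+:9]#[C:6]Br` is a chain of bromine, C6, N9 and O2, with C6-N9 drawn as a triple bond, a formal positive charge on N9 and a formal negative charge on O2. The imine `C/[N:1]=[CH:8]/c1cccc(C)c1` has C8 and N1 joined by a double bond. Two bonds form: C6-N1 forms between the nitrile carbon and the imine nitrogen, and O2-C8 forms between the oxide oxygen and the imine carbon. N1-C8 drops to a single bond, and C6-N9 drops to a double bond. The product `Cc1cccc([C@@H:8]2[O:2][N:9]=[C:6](Br)[N:1]2C)c1` carries no formal charge and holds a five-membered ring of C8, O2, N9, C6 and N1. C8 is a stereocentre in this ring, drawn with one configuration. The barriers told here are electronic energies, all at B3LYP-D3(BJ)/def2-SVP; the zero of every barrier is the separated molecules; a solvent model enters by single points alone, on the geometries optimised in the gas phase. For this step a barrier of 3.6 kcal/mol in the gas phase stands beside one of 4.9 kcal/mol in a conductor-like polarizable continuum model of acetonitrile, and the shift is +1.3 kcal/mol. Taking the 73 counted steps of the class together, a median shift of +2.2 kcal/mol is found, and a span of +0.6 kcal/mol to +3.2 kcal/mol for eight of ten; this step is one of the counted; it lies within that span. With a further step of the class in view, the class's rule gives that step's barrier in the conductor-like model of acetonitrile as the one in the gas phase plus 2.2 kcal/mol; the margin that goes with the estimate is 1.6 kcal/mol, the farthest that the span runs from its median; the margin tells how well the one medium's barrier can stand in for the other's, nothing on the continuum model's accuracy; the margin of this class is larger than half of its median shift (1.6 kcal/mol against 2.2 kcal/mol): in eight of ten counted steps the barrier shifts the same way, by +0.6 kcal/mol at one end and +3.2 kcal/mol at the other. Worked through for this step, 3.6 kcal/mol plus 2.2 kcal/mol equals 5.8 kcal/mol; in the conductor-like model of acetonitrile the calculation finds 4.9 kcal/mol; the two lie 0.9 kcal/mol apart, inside the margin; had nothing been added, 1.3 kcal/mol would lie between the two.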